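Let us put the step on the board: `Clc1cc(cc([c:7]1[O-:6])OCC)/C=C1\SC(=NC1=O)c1ccc(C)cc1.[CH2:8]([Br:2])C=C>>[CH2:8]([O:6][c:7]1c(cc(cc1OCC)/C=C1\SC(c2ccc(cc2)C)=NC1=O)Cl)C=C.[Br-:2]`. The anion on the left is the substrate, and the neutral molecule beside it is the allyl bromide. On the substrate, O6 carries the negative charge and sits on ring carbon C7. The two ring carbons next to C7 bear an ethoxy group and a chlorine. The carbon across the ring from C7 bears the alkylidene link to a ring holding sulfur and nitrogen. On the allyl bromide, C8 bears Br2 and a vinyl group. Between the two sides, O6-C8 forms and C8-Br2 breaks.

The change drawn is an SN2 attack on an alkyl halide by an aryloxide.

The forecaster reasoned that the charge on O6 would spread through the ring into the carbonyl and imine groups, but it was mistaken about the imine, which is only cross-conjugated. It reasoned that the chlorine would withdraw further charge. The forecaster concluded that O6 would be a poor nucleophile for an anion. The forecaster assumed that ion-dipole attraction should keep the electronic energy of the transition state close to that of the separated species. It reasoned that joining two molecules into one would add a free energy cost. The forecaster expected a fairly central transition state, with C8-Br2 stretched and O6-C8 partly formed.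

So what does the saddle point look like? For the bond that has to break, we have C8-Br2 of length 1.98 Å at the path's start. The saddle point itself shows lengths of 2.01 Å for O6-C8 and 2.55 Å for C8-Br2 at the saddle point. The forecast of 2.03 Å for O6-C8 ended up 0.02 Å too long. Turning to the leaving bromine, the guess of 2.37 Å for C8-Br2 was 0.18 Å too short. The three reacting atoms stand with O6-C8-Br2 at 165° in the transition state. In the product we find O6-C8 at 1.46 Å at the product end.

How far have the bonds changed? GFN2-xTB provided charges and Wiberg bond orders. The transition state carries an O6-C8 bond order of 0.30 in the transition structure and a C8-Br2 bond order of 0.42. Beside these two stands a C7-O6 bond order of 1.39.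

Which partner gives electrons? The substrate has given up charge at the transition state, and the allyl bromide has taken up charge at the saddle point.

Now for the height. Gas-phase free energy (low modes treated after Grimme, 1 atm and 298 K) is meant, counted from the separate molecules, except where stated. Behind both geometries and energies stands a neural network potential named OrbMol v2. The calculation returns an 18.8 kcal/mol barrier. The blind guess of 14.0 kcal/mol for the barrier was 4.8 kcal/mol too low. A single initial conformer lies behind the barrier.

And the product side? Here we have a 7.2 kcal/mol reaction energy between the separate, relaxed molecules of both sides. The potential approximates ωB97M-V in def2-TZVPD. In a polar solvent, which stabilises the halide ion, such an alkylation as a rule runs downhill; the uphill reaction energy holds for the gas phase.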